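`C[C:4]([CH:2]=[CH2:8])=[CH2:5].N#CCOC(=O)[CH:7]=[CH2:3]`

I start with the bonds. C8-C3 forms and C5-C7 forms. Those are the two new bonds that tie the diene `C[C:4]([CH:2]=[CH2:8])=[CH2:5]` to the acrylate `N#CCOC(=O)[CH:7]=[CH2:3]`. C8-C2 drops to a single bond. C4-C5 drops to a single bond. C3-C7 drops to a single bond. C2-C4 rises to a double bond. I check the drawing of `C[C:4]1=[CH:2][CH2:8][CH2:3][C@@H:7](C(=O)OCC#N)[CH2:5]1`. The methyl group stays on C4. The ester group with its cyanomethyl end stays on C7. C7 is joined to C5, and C5 is joined to C4. Good, the connectivity is settled.

Now the saddle point. The reacting atoms form a ring of six atoms there, the shape is endo, and the diene is s-cis. The saddle point and the minima on both sides were optimised at B3LYP-D3(BJ)/def2-SVP. Every other level is a single point on those structures.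

What is open? How high is the barrier? How does that number differ from one level to another? I need a convention before I touch an energy: unless something else is named, an energy here is an electronic energy at B3LYP-D3(BJ)/def2-SVP in the gas phase, and a barrier is counted from the separated molecules.

I take the shifts before the barriers, one level after another. I begin with the Minnesota level: set against B3LYP-D3(BJ)/def2-SVP, M06-2X/6-311+G(d,p)//B3LYP-D3(BJ)/def2-SVP raises the barrier, counted from the separated molecules, by 5.4 kcal/mol, both in electronic energy in the gas phase. Next, the range-separated family with the Pople basis: set against B3LYP-D3(BJ)/def2-SVP, ωB97X-D/6-311+G(d,p)//B3LYP-D3(BJ)/def2-SVP raises the barrier, counted from the separated molecules, by 7.0 kcal/mol, both in electronic energy in the gas phase. Then that family with the geometry's own basis set: set against B3LYP-D3(BJ)/def2-SVP, ωB97X-D/def2-SVP//B3LYP-D3(BJ)/def2-SVP raises the barrier, counted from the separated molecules, by 4.4 kcal/mol, both in electronic energy in the gas phase. For the triple-zeta level, set against B3LYP-D3(BJ)/def2-SVP, ωB97X-D/def2-TZVP//B3LYP-D3(BJ)/def2-SVP raises the barrier, counted from the separated molecules, by 8.5 kcal/mol, both in electronic energy in the gas phase.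

Now the barriers themselves, in that order. At the geometry's own level the calculation finds a barrier in electronic energy above the separated molecules at B3LYP-D3(BJ)/def2-SVP in the gas phase that comes to 6.5 kcal/mol. The single points come next, beginning with a barrier in electronic energy above the separated molecules at M06-2X/6-311+G(d,p)//B3LYP-D3(BJ)/def2-SVP in the gas phase that comes to 11.9 kcal/mol. After it I write down a barrier in electronic energy above the separated molecules at ωB97X-D/6-311+G(d,p)//B3LYP-D3(BJ)/def2-SVP in the gas phase that comes to 13.5 kcal/mol. Then comes a barrier in electronic energy above the separated molecules at ωB97X-D/def2-SVP//B3LYP-D3(BJ)/def2-SVP in the gas phase that comes to 10.8 kcal/mol. The remaining entry is a barrier in electronic energy above the separated molecules at ωB97X-D/def2-TZVP//B3LYP-D3(BJ)/def2-SVP in the gas phase that comes to 15.0 kcal/mol.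

How does the ring closure pay back? For the geometry's own level I note a reaction energy of -47.2 kcal/mol in electronic energy between the separate, relaxed molecules of the two sides at B3LYP-D3(BJ)/def2-SVP in the gas phase. The next level has a reaction energy of -47.6 kcal/mol in electronic energy between the separate, relaxed molecules of the two sides at M06-2X/6-311+G(d,p)//B3LYP-D3(BJ)/def2-SVP in the gas phase. I move on to a reaction energy of -49.1 kcal/mol in electronic energy between the separate, relaxed molecules of the two sides at ωB97X-D/6-311+G(d,p)//B3LYP-D3(BJ)/def2-SVP in the gas phase. Beside it stands a reaction energy of -54.9 kcal/mol in electronic energy between the separate, relaxed molecules of the two sides at ωB97X-D/def2-SVP//B3LYP-D3(BJ)/def2-SVP in the gas phase. I close the row with a reaction energy of -47.8 kcal/mol in electronic energy between the separate, relaxed molecules of the two sides at ωB97X-D/def2-TZVP//B3LYP-D3(BJ)/def2-SVP in the gas phase.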